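`O=[N+]([O-])c1cccc([C:7](=[CH2:8])/[CH:5]=[CH:3]\[CH3:9])c1`

A meta-nitrophenyl ring sits on C7 of the reactant, and the other two bonds of C7 lead into an open chain of five carbons: the reaction as drawn is `O=[N+]([O-])c1cccc([C:7](=[CH2:8])/[CH:5]=[CH:3]\[CH3:9])c1>>O=[N+]([O-])c1cccc(/[C:7]([CH3:8])=[CH:5]/[CH:3]=[CH2:9])c1`. The step drawn here, read from left to right, is a [1,5]-sigmatropic hydrogen shift. The reactant `[CH2:8]=[C:7](/[CH:5]=[CH:3]\[CH3:9])c1cccc([N+](=O)[O-])c1` is a conjugated diene. C7 carries the aryl ring, the terminal methylene carbon C8, joined to it by a double bond, and C5. C5 bears one hydrogen and is double-bonded to C3, which bears one hydrogen and the methyl carbon C9. The C3-C5 double bond is drawn cis: C7 and C9 stand on the same side of it. H9 is one of the three hydrogens of that methyl group. The chain C9, C3, C5, C7, C8 therefore has a saturated carbon at one end and a methylene carbon at the other, with the aryl ring on C7, next to the methylene end. The nitro group stands on the ring, meta to C7, and none of its bonds changes. In this step H9-C9 breaks and H9-C8 forms, carrying H9 from one end of the chain to the other. C9-C3 rises to a double bond, and C5-C7 rises to a double bond; C3-C5 drops to a single bond, and C7-C8 drops to a single bond. The product `[CH2:9]=[CH:3]/[CH:5]=[C:7](\[CH3:8])c1cccc([N+](=O)[O-])c1` has a new methyl group, C8, on C7 and a new terminal vinyl group, C3 and C9, on C5; across the new C5-C7 double bond the aryl ring and C3 stand trans. On geometries from B3LYP-D3(BJ)/def2-SVP throughout: electronic energies in the gas phase, with barriers from the reactant at its lowest located minimum. This step's barrier is 36.4 kcal/mol at M06-2X/def2-TZVP and 36.8 kcal/mol at ωB97M-V/def2-TZVP: it moves by +0.4 kcal/mol. That move has a median of +0.2 kcal/mol in its class (502 steps computed alike) and runs from -0.4 kcal/mol to +1.0 kcal/mol in eight of ten: this step lies inside that span. Between M06-2X/def2-TZVP and ωB97M-V/def2-TZVP the class's median move is small, +0.2 kcal/mol: on a next step of this class computed alike it is the allowance that counts: 0.8 kcal/mol around the barrier at M06-2X/def2-TZVP with the median added, as in eight of ten or more of these steps. For this step the sum is 36.6 kcal/mol and the barrier at ωB97M-V/def2-TZVP 36.8 kcal/mol: 0.2 kcal/mol apart, within the allowance.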